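`c1c(C2CC2)[c:6]([O:4][CH2:5][CH:1]=[CH2:11])[cH:7][cH:9][cH:10]1`

Two bonds carry this step: C7-C11 forms and O4-C5 breaks. In the reactant `c1c(C2CC2)[c:6]([O:4][CH2:5][CH:1]=[CH2:11])[cH:7][cH:9][cH:10]1` the oxygen O4 links the ring carbon C6 to the allyl chain C5, C1, C11, and C7 is the unsubstituted ring carbon next to C6; the other neighbour of C6 bears the cyclopropyl group. In the product `C1=C(C2CC2)[C:6](=[O:4])[C@@H:7]([CH2:11][CH:1]=[CH2:5])[CH:9]=[CH:10]1` the allyl chain is attached through C11 to C7. The drawn structures show what goes with this. C6-O4 rises to a double bond, and C5-C1 rises to a double bond as well, while C1-C11 drops to a single bond. The ring of the product is drawn as a cyclohexadienone, with C7 now a carbon with four single bonds.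

At the saddle point six of the labelled atoms, O4, C5, C1, C11, C7 and C6, form a ring, and its shape is a chair. C9 and C10 lie outside that ring, yet the bonds C7-C9 and C9-C10 are among those that change.

How high is the barrier of this step, and how far does the number depend on the level at which the energy is taken? The saddle point and the minima on both sides were optimised at B3LYP-D3(BJ)/def2-SVP; every other level enters as a single-point energy on those structures. As to the convention, barriers are counted from the reactant at its lowest located minimum; unless something else is named they are given in electronic energy, in the gas phase, at B3LYP-D3(BJ)/def2-SVP.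

With the geometry's own level the step has a barrier of 32.4 kcal/mol in electronic energy above the reactant at its lowest located minimum at B3LYP-D3(BJ)/def2-SVP in the gas phase. Leaving out the dispersion correction in the name of the level, the calculation finds a barrier of 36.1 kcal/mol in electronic energy above the reactant at its lowest located minimum at B3LYP/def2-SVP//B3LYP-D3(BJ)/def2-SVP in the gas phase. The next level in the series yields a barrier of 30.5 kcal/mol in electronic energy above the reactant at its lowest located minimum at B3LYP-D3(BJ)/def2-TZVP//B3LYP-D3(BJ)/def2-SVP in the gas phase. Then comes a barrier of 34.1 kcal/mol in electronic energy above the reactant at its lowest located minimum at PBE0-D3(BJ)/def2-TZVP//B3LYP-D3(BJ)/def2-SVP in the gas phase. The remaining level assigns the step a barrier of 40.5 kcal/mol in electronic energy above the reactant at its lowest located minimum at ωB97X-D/def2-SVP//B3LYP-D3(BJ)/def2-SVP in the gas phase.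

What separates product from reactant? For the geometry's own level the answer is a reaction energy of 9.0 kcal/mol in electronic energy between the separate, relaxed molecules of the two sides at B3LYP-D3(BJ)/def2-SVP in the gas phase. The second level returns a reaction energy of 9.0 kcal/mol in electronic energy between the separate, relaxed molecules of the two sides at B3LYP/def2-SVP//B3LYP-D3(BJ)/def2-SVP in the gas phase. The third has a reaction energy of 8.3 kcal/mol in electronic energy between the separate, relaxed molecules of the two sides at B3LYP-D3(BJ)/def2-TZVP//B3LYP-D3(BJ)/def2-SVP in the gas phase, and the fourth a reaction energy of 8.2 kcal/mol in electronic energy between the separate, relaxed molecules of the two sides at PBE0-D3(BJ)/def2-TZVP//B3LYP-D3(BJ)/def2-SVP in the gas phase. The fifth comes to a reaction energy of 8.2 kcal/mol in electronic energy between the separate, relaxed molecules of the two sides at ωB97X-D/def2-SVP//B3LYP-D3(BJ)/def2-SVP in the gas phase.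

The shifts of the barrier against the geometry's own level are taken in the same order. In electronic energy in the gas phase, the change from B3LYP-D3(BJ)/def2-SVP to B3LYP/def2-SVP//B3LYP-D3(BJ)/def2-SVP raises the barrier, counted from the reactant at its lowest located minimum, by 3.7 kcal/mol. In electronic energy in the gas phase, the change from B3LYP-D3(BJ)/def2-SVP to B3LYP-D3(BJ)/def2-TZVP//B3LYP-D3(BJ)/def2-SVP lowers the barrier, counted from the reactant at its lowest located minimum, by 1.8 kcal/mol. In electronic energy in the gas phase, the change from B3LYP-D3(BJ)/def2-SVP to PBE0-D3(BJ)/def2-TZVP//B3LYP-D3(BJ)/def2-SVP raises the barrier, counted from the reactant at its lowest located minimum, by 1.7 kcal/mol. In electronic energy in the gas phase, the change from B3LYP-D3(BJ)/def2-SVP to ωB97X-D/def2-SVP//B3LYP-D3(BJ)/def2-SVP raises the barrier, counted from the reactant at its lowest located minimum, by 8.1 kcal/mol.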